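`CC[C:7]#[N+:9][CH2-:5].FC(F)[C:2]1=[CH:3]CCC1`

I start with what is drawn. C7 carries an ethyl group and a triple bond to N9. N9 has a formal positive charge and is bonded to C5, a methylene end with a formal negative charge. C2 carries a difluoromethyl group and sits in a five-membered carbon ring. C3 is its ring neighbour, with one hydrogen and a double bond to C2.

I write the step down: `CC[C:7]#[N+:9][CH2-:5].FC(F)[C:2]1=[CH:3]CCC1>>CC[C:7]1=[N:9][CH2:5][C@:2]2(C(F)F)CCC[C@H:3]12`.

As drawn, from left to right, this step is a 1,3-dipolar cycloaddition of a nitrile ylide to an alkene.

Two bonds form, C7-C3 and C5-C2. C3-C2 drops to a single bond. The product has a new five-membered ring, fused to the old one, with a carbon-nitrogen double bond in it.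

What would one expect from these structures? The forecaster judged the ylide to be among the most reactive dipoles. It reasoned that the alkene had no activation by conjugation. It thought that the difluoromethyl group would withdraw electron density and help the nucleophilic C5 bond to C2, though this polarity is probably mistaken: C7 is usually the more nucleophilic end of such an ylide, and the group should make C3 the alkene's more electrophilic carbon. It expected the quaternary centre at C2 and the ethyl group on C7 to push the other way. The forecaster weighed these and guessed a figure for the barrier.

The forecaster reasoned that two sigma bonds would replace two pi bonds. It expected the zwitterionic character of the dipole to be relieved. It thought the fused ring would add little cost. The forecaster guessed a figure for the reaction energy from that.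

Now I need a number. My setting is fixed: the setting, unless another is named: electronic energy, ωB97M-V/def2-TZVP//B3LYP-D3(BJ)/def2-SVP, the gas phase, with a barrier measured from the separated molecules. The saddle point lies at a barrier of 4.2 kcal/mol in electronic energy above the separated molecules at ωB97M-V/def2-TZVP//B3LYP-D3(BJ)/def2-SVP in the gas phase. The blind forecast of 12.0 kcal/mol for the barrier in electronic energy above the separated molecules at ωB97M-V/def2-TZVP//B3LYP-D3(BJ)/def2-SVP in the gas phase was 7.8 kcal/mol too high.

I take that as my base and go on, kind by kind. Zero-point energy is the next term. With it I get a barrier of 5.3 kcal/mol in electronic energy with zero-point energy above the separated molecules at ωB97M-V/def2-TZVP//B3LYP-D3(BJ)/def2-SVP in the gas phase. At B3LYP-D3(BJ)/def2-SVP in the gas phase, electronic energy with zero-point energy in place of electronic energy raises the barrier, counted from the separated molecules, by 1.1 kcal/mol. Next comes a barrier of 4.8 kcal/mol in enthalpy above the separated molecules at ωB97M-V/def2-TZVP//B3LYP-D3(BJ)/def2-SVP in the gas phase. At B3LYP-D3(BJ)/def2-SVP in the gas phase, enthalpy in place of electronic energy moves the barrier, counted from the separated molecules, by 0.6 kcal/mol: the two values count as about the same.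

Free energy is the next question. The harmonic treatment gives a barrier of 18.0 kcal/mol in free energy (harmonic, 1 atm) above the separated molecules at ωB97M-V/def2-TZVP//B3LYP-D3(BJ)/def2-SVP in the gas phase. At B3LYP-D3(BJ)/def2-SVP in the gas phase, free energy (harmonic, 1 atm) in place of electronic energy raises the barrier, counted from the separated molecules, by 13.8 kcal/mol. The low modes are my next concern. The Grimme treatment gives a barrier of 18.8 kcal/mol in free energy (low modes after Grimme, 1 atm) above the separated molecules at ωB97M-V/def2-TZVP//B3LYP-D3(BJ)/def2-SVP in the gas phase.

One choice remains. The standard state of a free energy for dissolved molecules is the reference concentration at which each species is counted, and it replaces the pressure of a gas. On the molar scale I get a barrier of 16.1 kcal/mol in free energy (harmonic, 1 M) above the separated molecules at ωB97M-V/def2-TZVP//B3LYP-D3(BJ)/def2-SVP in the gas phase. With the Grimme treatment the same scale gives a barrier of 16.9 kcal/mol in free energy (low modes after Grimme, 1 M) above the separated molecules at ωB97M-V/def2-TZVP//B3LYP-D3(BJ)/def2-SVP in the gas phase.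

Where does the step lead? The path has a reaction energy that comes to -66.8 kcal/mol in electronic energy between the minima at the two ends of the path at B3LYP-D3(BJ)/def2-SVP in the gas phase. It also has a reaction energy that comes to -75.3 kcal/mol in electronic energy between the minima at the two ends of the path at ωB97M-V/def2-TZVP//B3LYP-D3(BJ)/def2-SVP in the gas phase. The two sides have a reaction energy that comes to -80.8 kcal/mol in electronic energy between the separate, relaxed molecules of the two sides at ωB97M-V/def2-TZVP//B3LYP-D3(BJ)/def2-SVP in the gas phase. The blind forecast of -55.0 kcal/mol for the reaction energy in electronic energy between the separate, relaxed molecules of the two sides at ωB97M-V/def2-TZVP//B3LYP-D3(BJ)/def2-SVP in the gas phase was 25.8 kcal/mol too high.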